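Two bonds concern you in `Fc1ccc([C:6](=[CH:9]/[CH:4]=[CH2:3])/[CH:5]=[CH:2]\[CH3:10])cc1>>Fc1ccc([C:6](/[CH:9]=[CH:4]\[CH3:3])=[CH:5]/[CH:2]=[CH2:10])cc1`: H10-C3 has to form and H10-C10 has to break. Where do these atoms stand? Walk along the chain. C10 is a methyl carbon on C2, then come C5, C6, C9 and C4, and C3 is the methylene end, which makes seven carbons in all, with the fluorinated benzene ring on C6. What else has to change as H10 moves from C10 to C3? C10-C2 rises to a double bond, C2-C5 drops to a single bond, C5-C6 rises to a double bond, C6-C9 drops to a single bond, C9-C4 rises to a double bond and C4-C3 drops to a single bond. As drawn, from left to right, this step is a [1,7]-sigmatropic hydrogen shift.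

So what is open? How high is the saddle point of this shift, and how far does the number depend on the level you ask? You need to know where the structures come from: the saddle point and the minima on both sides were optimised at B3LYP-D3(BJ)/def2-SVP, and each further level is a single-point energy on those geometries.

Unless something else is named, an energy here is an electronic energy at B3LYP-D3(BJ)/def2-SVP in the gas phase, and a barrier is counted from the reactant at its lowest located minimum. The hydrogen shift faces a 20.7 kcal/mol barrier in electronic energy above the reactant at its lowest located minimum at B3LYP-D3(BJ)/def2-SVP in the gas phase. Now keep the geometries and change the basis set: what comes out? The step then has a 22.7 kcal/mol barrier in electronic energy above the reactant at its lowest located minimum at B3LYP-D3(BJ)/def2-TZVP//B3LYP-D3(BJ)/def2-SVP in the gas phase. Next, take another functional on the original basis set, and you read a 19.0 kcal/mol barrier in electronic energy above the reactant at its lowest located minimum at PBE0-D3(BJ)/def2-SVP//B3LYP-D3(BJ)/def2-SVP in the gas phase. Two levels remain. The next one yields a 25.1 kcal/mol barrier in electronic energy above the reactant at its lowest located minimum at M06-2X/6-311+G(d,p)//B3LYP-D3(BJ)/def2-SVP in the gas phase. The final one yields a 25.1 kcal/mol barrier in electronic energy above the reactant at its lowest located minimum at ωB97X-D/def2-TZVP//B3LYP-D3(BJ)/def2-SVP in the gas phase.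

What about the two ends of the path? Written without labels, the two sides read `C=C/C=C(\C=C/C)c1ccc(F)cc1` and `C=C/C=C(\C=C/C)c1ccc(F)cc1`, one and the same structure. The level of the geometry gives a 0.0 kcal/mol reaction energy in electronic energy between the separate, relaxed molecules of the two sides at B3LYP-D3(BJ)/def2-SVP in the gas phase. With the changed basis set you find a 0.0 kcal/mol reaction energy in electronic energy between the separate, relaxed molecules of the two sides at B3LYP-D3(BJ)/def2-TZVP//B3LYP-D3(BJ)/def2-SVP in the gas phase. The remaining levels give a 0.0 kcal/mol reaction energy in electronic energy between the separate, relaxed molecules of the two sides at PBE0-D3(BJ)/def2-SVP//B3LYP-D3(BJ)/def2-SVP in the gas phase and a 0.0 kcal/mol reaction energy in electronic energy between the separate, relaxed molecules of the two sides at M06-2X/6-311+G(d,p)//B3LYP-D3(BJ)/def2-SVP in the gas phase, and then a 0.0 kcal/mol reaction energy in electronic energy between the separate, relaxed molecules of the two sides at ωB97X-D/def2-TZVP//B3LYP-D3(BJ)/def2-SVP in the gas phase.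

Now set each barrier beside the one at the level of the geometry, taking the levels in the same order. How large is each shift, and which way does it go? Start with the basis set: in electronic energy in the gas phase, the change from B3LYP-D3(BJ)/def2-SVP to B3LYP-D3(BJ)/def2-TZVP//B3LYP-D3(BJ)/def2-SVP raises the barrier, counted from the reactant at its lowest located minimum, by 2.0 kcal/mol. Turn to the second functional, and in electronic energy in the gas phase, the change from B3LYP-D3(BJ)/def2-SVP to PBE0-D3(BJ)/def2-SVP//B3LYP-D3(BJ)/def2-SVP lowers the barrier, counted from the reactant at its lowest located minimum, by 1.7 kcal/mol. For the next level, in electronic energy in the gas phase, the change from B3LYP-D3(BJ)/def2-SVP to M06-2X/6-311+G(d,p)//B3LYP-D3(BJ)/def2-SVP raises the barrier, counted from the reactant at its lowest located minimum, by 4.4 kcal/mol. Finally, in electronic energy in the gas phase, the change from B3LYP-D3(BJ)/def2-SVP to ωB97X-D/def2-TZVP//B3LYP-D3(BJ)/def2-SVP raises the barrier, counted from the reactant at its lowest located minimum, by 4.4 kcal/mol.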